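How high is the barrier when this azide meets this alkene, `N#Cc1cccc([N:7]=[N+:6]=[N-:5])c1.C/[CH:4]=[CH:2]/C=O>>C[C@@H:4]1[N:5]=[N:6][N:7](c2cccc(C#N)c2)[C@H:2]1C=O`, and how far does that number differ from one level of theory to another?

Let us begin with the bonds. N7-C2 and N5-C4 are the two that form, and no bond breaks outright. N7 is the azide nitrogen that carries the aryl ring with the cyano group, and N5 is the terminal nitrogen. C2 is the alkene carbon that bears the aldehyde group, and C4 is the one that bears the methyl group. In the same step C2-C4 drops to a single bond, and N7-N6 drops to a single bond. N5 and N6 stay joined, and the product holds a ring of five atoms: C2, C4, N5, N6 and N7. As drawn, from left to right, this step is a 1,3-dipolar cycloaddition of an azide to an alkene.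

The geometries come from B3LYP-D3(BJ)/def2-SVP: the saddle point and the minima on both sides were optimised there, and every other level in this answer is a single point on those geometries. At the saddle point the reacting atoms form a ring of five atoms. The structure is s-trans, with the oxygen of the non-reacting carbonyl group on C2 on the side of its bond to C2 away from the double bond C2-C4. Two questions are open. How high does the barrier stand at the level of the geometry? And how far from that number do the other levels lie?

Unless the sentence names something else, read every energy as electronic energy at B3LYP-D3(BJ)/def2-SVP in the gas phase and every barrier as measured from the separated molecules. The step has a barrier of 12.7 kcal/mol at B3LYP-D3(BJ)/def2-SVP in the gas phase, in electronic energy, above the separated molecules. From its two ends comes a reaction energy of -23.4 kcal/mol at B3LYP-D3(BJ)/def2-SVP in the gas phase, in electronic energy, between the separate, relaxed molecules of the two sides.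

The first single point yields a barrier of 18.4 kcal/mol at M06-2X/6-311+G(d,p)//B3LYP-D3(BJ)/def2-SVP in the gas phase, in electronic energy, above the separated molecules. For the two ends of the step it yields a reaction energy of -27.3 kcal/mol at M06-2X/6-311+G(d,p)//B3LYP-D3(BJ)/def2-SVP in the gas phase, in electronic energy, between the separate, relaxed molecules of the two sides. From B3LYP-D3(BJ)/def2-SVP to M06-2X/6-311+G(d,p)//B3LYP-D3(BJ)/def2-SVP the barrier, counted from the separated molecules, rises by 5.7 kcal/mol; both barriers are in electronic energy in the gas phase.

The last two levels share one functional and differ in basis set. The first of them gives the saddle point a barrier of 16.7 kcal/mol at ωB97X-D/def2-SVP//B3LYP-D3(BJ)/def2-SVP in the gas phase, in electronic energy, above the separated molecules. The two ends of the step are separated by a reaction energy of -30.6 kcal/mol at ωB97X-D/def2-SVP//B3LYP-D3(BJ)/def2-SVP in the gas phase, in electronic energy, between the separate, relaxed molecules of the two sides. From B3LYP-D3(BJ)/def2-SVP to ωB97X-D/def2-SVP//B3LYP-D3(BJ)/def2-SVP the barrier, counted from the separated molecules, rises by 4.0 kcal/mol; both barriers are in electronic energy in the gas phase.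

The final single point gives the saddle point a barrier of 21.5 kcal/mol at ωB97X-D/def2-TZVP//B3LYP-D3(BJ)/def2-SVP in the gas phase, in electronic energy, above the separated molecules. The two ends of the step are separated by a reaction energy of -24.1 kcal/mol at ωB97X-D/def2-TZVP//B3LYP-D3(BJ)/def2-SVP in the gas phase, in electronic energy, between the separate, relaxed molecules of the two sides. From B3LYP-D3(BJ)/def2-SVP to ωB97X-D/def2-TZVP//B3LYP-D3(BJ)/def2-SVP the barrier, counted from the separated molecules, rises by 8.8 kcal/mol; both barriers are in electronic energy in the gas phase.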